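`CC[C@@H]1[C@@H](C)[C@H:5]2[C:3](=O)[O:1][C@@H:8]1[CH:4]=[CH:2]2`

Do C5-C3 and C8-O1 have to break in `CC[C@@H]1[C@@H](C)[C@H:5]2[C:3](=O)[O:1][C@@H:8]1[CH:4]=[CH:2]2>>O=[C:3]=[O:1].CC[C@@H]1[C@@H](C)[CH:5]=[CH:2][CH:4]=[CH:8]1`, and what is made in their place?

The step drawn here, read from left to right, is a retro-Diels-Alder loss of carbon dioxide from the bicyclic adduct of a 2-pyrone and an alkene.

Both C5-C3 and C8-O1 break, and these are the two bonds that go; no pair of atoms that stands apart in the reactant becomes bonded on the product side. The reactant `CC[C@@H]1[C@@H](C)[C@@H:5]2[CH:2]=[CH:4][C@H:8]1[O:1][C:3]2=O` is a bicycle with C5 and C8 as its bridgehead carbons, and three bridges of two atoms each join them. C5 carries one hydrogen and is bonded to the carbonyl carbon C3, to the alkene carbon C2 and to the ring carbon that bears the methyl group. C8 carries one hydrogen and is bonded to the ring oxygen O1, to the alkene carbon C4 and to the ring carbon that bears the ethyl group. C2 and C4 each carry one hydrogen. The small product `O=[C:3]=[O:1]` is C3 with its carbonyl oxygen and O1, and O1-C3 rises to a double bond. C5-C2 and C4-C8 each rise to a double bond, and C2-C4 drops to a single bond. The other product `CC[C@H]1C=CC=C[C@@H]1C` is a six-membered carbon ring with two conjugated double bonds, and the methyl and ethyl groups stand on its two neighbouring saturated carbons.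

By reaction energy is meant the difference between the separate, relaxed molecules of the two sides; the geometries come from B3LYP-D3(BJ)/def2-SVP and stay the same at both levels; all energies are electronic energies in the gas phase.

From B3LYP-D3(BJ)/def2-SVP to ωB97M-V/def2-TZVP this step's reaction energy goes from -1.6 kcal/mol to 0.3 kcal/mol; the shift is +1.9 kcal/mol; so the reaction energy changes sign with the level.

In this class, with 384 steps counted, the shift has its median at +1.5 kcal/mol; +0.7 kcal/mol to +2.7 kcal/mol holds eight of ten; this step is among those counted and lies inside that span.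

Given a further step of the class, its reaction energy at B3LYP-D3(BJ)/def2-SVP plus 1.5 kcal/mol stands for the one at ωB97M-V/def2-TZVP, give or take 1.2 kcal/mol (how far that span reaches from its median); such a margin covers the move from one level to the other and says nothing of the error left at the second.

For this step the rule yields -1.6 kcal/mol plus 1.5 kcal/mol, that is -0.1 kcal/mol, where ωB97M-V/def2-TZVP gives 0.3 kcal/mol, a gap of 0.4 kcal/mol, inside the margin.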